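`c1coc([C@H:1]([F:7])[CH2:6][SiH3:3])n1`

The bonds to look for, Si3-F7, Si3-C6 and C1-F7, all stand in this drawing: `c1coc([C@H:1]([F:7])[CH2:6][SiH3:3])n1>>[F:7][SiH3:3].c1coc([CH:1]=[CH2:6])n1`. The step drawn here, read from left to right, is a four-centre beta-elimination of a 2-substituted ethylsilane.

The reactant is an oxazole ring with a two-carbon side chain on the ring carbon that lies between oxygen and nitrogen. C1 is the chain carbon joined to that ring carbon. It carries F7, one hydrogen and C6, and it is the stereocentre of the molecule. C6 is a methylene carbon whose other partner is the silyl group, with Si3 bearing three hydrogens. Two molecules stand on the product side: fluorosilane and a vinyl oxazole, with C1 and C6 as the two alkene carbons of its vinyl group. C1-F7 is lost, and F7 passes to Si3 in the new bond Si3-F7. Si3-C6 breaks, which takes the silicon off the chain. C6-C1 rises to a double bond, and C1 is then no stereocentre.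

The comparison is of electronic energies in the gas phase; one set of geometries, optimised at B3LYP-D3(BJ)/def2-SVP, serves both levels; each reaction energy is taken between the separate, relaxed molecules of the two sides. This step's reaction energy is -17.6 kcal/mol at B3LYP/def2-SVP and -12.7 kcal/mol at B3LYP-D3(BJ)/def2-SVP, a shift of +4.9 kcal/mol. Within the class, over 158 counted steps, the shift has a median of +5.8 kcal/mol, eight of ten from +4.3 kcal/mol to +7.7 kcal/mol; among those counted, this step lies inside that span. For a further step in this class, the estimate of the reaction energy at B3LYP-D3(BJ)/def2-SVP is the value at B3LYP/def2-SVP plus 5.8 kcal/mol; 1.9 kcal/mol is the margin, that span's farthest reach from its median; that margin is on the change of level alone. Worked on this step, -17.6 kcal/mol plus 5.8 kcal/mol makes -11.8 kcal/mol, against -12.7 kcal/mol at B3LYP-D3(BJ)/def2-SVP, a gap of 0.9 kcal/mol, inside the margin.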